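In the reaction `c1(sc(cc1)-c1nnc(NC[CH:6]=[CH2:7])s1)[N+]([O-])=O.c1cc(ccc1F)[C:5]#[N+:2][O-:8]>>s1c(-c2ccc([N+](=O)[O-])s2)nnc1NC[C@@H:6]1[O:8][N:2]=[C:5]([CH2:7]1)c1ccc(F)cc1`, C6 carries a methylene group that links it to an amine nitrogen on a thiadiazole ring, and C7 is a terminal methylene end. C5 bears the fluorophenyl ring and is triply bonded to N2, which carries O8. In kind, the step is a cycloaddition of a nitrile oxide to a terminal alkene. C7-C5 and C6-O8 form, and C7-C6 turns into a single bond. C5-N2 is drawn triple in the reactant and double in the product. The product holds a new five-membered ring.

What could one say from the drawing? The forecaster had the structures, the bonds that change, the method and what was asked, and no number. The forecaster judged the alkene not strongly activated, with the nitrothiophene and thiadiazole system too remote to act on it. The forecaster thought the fluorine on the other partner would change little. An ordinary intrinsic barrier was therefore expected. The forecaster reasoned that the two partners should attract each other when bound. It argued that part of this attraction should be lost as the nitrile oxide moves onto the alkene, and that this loss should raise the barrier. The forecaster expected the carbon-carbon bond to be the shorter new contact at the transition state, with C7 unhindered and overlap at C5 strong. It expected the carbon-oxygen contact to be the longer one, with the substituent on C6.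

The geometries and energies are those of OrbMol v2 (a neural network potential). The potential imitates ωB97M-V/def2-TZVPD. A small network trained on like steps at the potential's target DFT level corrected both geometries and energies. Throughout, counting starts at the complex of the two partners, in gas-phase electronic energy. The optimised transition state has 2.17 Å for C7-C5 and 2.34 Å for C6-O8. Concerning the carbon-carbon contact, the forecast of 2.20 Å for C7-C5 came out 0.03 Å too long. The guess of 2.40 Å for C6-O8 proved 0.06 Å too long. The product side shows a C7-C5 separation of 1.51 Å at the product end and a C6-O8 distance of 1.45 Å at the end of the path.

How far have the bonds changed at the saddle point? Here, GFN2-xTB provided both the charges and the Wiberg bond orders. The new contacts appear as C7-C5 with a bond order of 0.26 in the transition structure and C6-O8 with a bond order of 0.17. Among the bonds present in the reactants, the same structure has C7-C6 with a bond order of 1.71, C5-N2 with a bond order of 2.06 and N2-O8 with a bond order of 1.37.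

Which partner gives electrons? The substrate has given up electron density at the transition state, and the fluorophenyl nitrile oxide has taken up electron density at the transition state.

How high is the step? The calculation gives a barrier of 20.0 kcal/mol. The blind guess of 18.0 kcal/mol for the barrier ended up 2.0 kcal/mol too low. For the whole step there is a -45.2 kcal/mol reaction energy between the two end minima. Just one starting conformer and arrangement of the partners was followed.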